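Let us start with what the forecaster could see, and what not. It saw the two drawn molecules, the product, the list of bonds that change, and the shape of the transition state, which is exo, with the ketone's carbonyl group s-trans to the reacting double bond beside it. It saw no energy, no distance and no bond order. You are in the same position for the next few minutes, so look at the drawings with me.

Who are the players? Partner A is `[CH2-:5]/[N+:3](C)=[CH:4]/C#N`, which bears N3, C4 and C5, and partner B is `[CH2:2]=[CH:6]C(=O)C(F)(F)F`, which bears C2 and C6. In partner A the nitrogen N3 carries a formal positive charge and a methyl group. On one side of it stands C5, a methylene end drawn with a formal negative charge. On the other side stands C4, which bears the cyano group. In partner B the terminal methylene carbon is C2, and C6 is the carbon next to the ketone, whose other side holds the trifluoromethyl group. The product `C[N:3]1[CH2:5][C@H:6](C(=O)C(F)(F)F)[CH2:2][C@H:4]1C#N` is a ring of five atoms, one of them nitrogen. What has to happen to get there? C4-C2 forms and C5-C6 forms, and the ring is closed.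

Now the reasoning from the structures alone. The forecaster reasoned that partner A would hand over electrons readily and that partner B would take them readily. From that pairing it expected a small frontier orbital gap, and it expected the activation in the gas phase to be small but positive. The forecaster thought that the cyano group would take some nucleophilic power from C4, and that C5 would be the stronger nucleophilic end. It also thought that C2 would be the natural electrophilic site of partner B. The forecaster argued that the best donor and the best acceptor would therefore go unpaired in this regiochemistry. It expected the contact at the open terminal carbon C2 to be the tighter of the two, and it guessed a greater distance for the contact at C6. With such a good electronic pairing overall, the transition state should come early on the path.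

So much for the forecast. What does the optimised saddle point look like? It has a single imaginary frequency of 190i cm-1, which marks it as a true saddle point. Take the contact at the terminal carbon of partner B: the calculation places C4-C2 at 2.34 Å at the transition state. On that distance, the forecast of 2.20 Å for C4-C2 came out 0.14 Å too short, which counts as a hit. For scale, the same pair of atoms ends as C4-C2 at 1.56 Å at the product end of the path. And the contact beside the ketone? The geometry shows C5-C6 at 2.65 Å at the transition state. The forecast of 2.40 Å for C5-C6 came out 0.25 Å too short.

How far have the bonds themselves come? One convention is needed here: by bond order is meant the Wiberg bond order in the IAO basis, by charge the IAO charge, at B3LYP-D3(BJ)/def2-SVP. With that settled, the saddle point carries a C4-C2 bond order of 0.28 at the transition state and a C5-C6 bond order of 0.16. Expressed as progress, the two forming bonds have made 15% of their change in bond order on average. Has charge moved between the two molecules? Yes: partner A has given up 0.21 e of charge at the transition state, and partner B has taken up 0.21 e of charge at the transition state. As to where on the path this point lies, the blind forecast that the transition state would be early holds: this is an early transition state.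

Only now do you need energies, and they need their convention too: energies are given in electronic energy at ωB97M-V/def2-TZVP//B3LYP-D3(BJ)/def2-SVP in the gas phase, unless something else is named, and a barrier is counted from the separated molecules. Where does the path end? The ring closure comes with a reaction energy in electronic energy between the separate, relaxed molecules of the two sides at ωB97M-V/def2-TZVP//B3LYP-D3(BJ)/def2-SVP in the gas phase that comes to -60.6 kcal/mol. Does the medium matter for the height of the saddle point? In the polar case, going from the gas phase to the SMD (solvation model based on density) continuum model of acetonitrile at B3LYP-D3(BJ)/def2-SVP, in electronic energy, moves the barrier, counted from the separated molecules, by 0.5 kcal/mol, which counts as about the same. And how high is the saddle point itself? For this step the calculation finds a barrier of -5.7 kcal/mol in electronic energy above the separated molecules at ωB97M-V/def2-TZVP//B3LYP-D3(BJ)/def2-SVP in the gas phase. Set against that number, the blind forecast of 7.0 kcal/mol for the barrier in electronic energy above the separated molecules at ωB97M-V/def2-TZVP//B3LYP-D3(BJ)/def2-SVP in the gas phase came out 12.7 kcal/mol too high.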